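What the forecaster could see was the drawing of the step and the list of changing bonds; what it could not see was any number from the calculation. The drawing is this: `C([C@H]1CCCc2c1nc(cc2)CC)(=S)N[C:3]([O:7][C:8](C)([CH3:2])C)=[O:1]>>c1(nc2c(CCC[C@@H]2C(=S)N[C:3](=[O:7])[OH:1])cc1)CC.[CH2:2]=[C:8](C)C`. The reaction is a loss of isobutene from a tert-butyl carbamate.

On the left, C3 is the carbonyl carbon of the carbamate, with O1 as its carbonyl oxygen and O7 as the oxygen that carries the tert-butyl group through C8. C2 is one of the three methyl carbons on C8, and H2 is one of its hydrogens. The nitrogen on C3 also bears a thiocarbonyl carbon, which stands on a saturated ring carbon next to the pyridine ring. On the right, O1 bears the former H2, and C8 and C2 belong to isobutene. O1-H2 forms, and O7-C8 and C2-H2 break. C3-O1 falls to a single bond, and C3-O7 and C8-C2 each rise to a double bond.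

What barrier would the structures suggest? The forecaster reasoned from the gas-phase barriers of simple tert-butyl esters and carbamates. It argued that a purely electronic barrier should stand above the activation energies typical of such reactions. It reasoned that zero-point relief from the partly lost carbon-hydrogen stretch would be absent. It judged that the thioacyl group on nitrogen would offset this. That group was thought to be electron withdrawing, so the forecaster reasoned that it would make the carbamate a better leaving group. The forecaster concluded with one figure for the barrier.

Where would the hydrogen stand? The forecaster judged the carbonyl oxygen to be a good base toward a carbon acid activated by the nascent cation. It expected H2 to stand between C2 and O1. It reasoned that H2 would be slightly nearer C2 because it mistakenly took carbon-hydrogen bonds to be shorter at equal bond order, when they are in fact longer than oxygen-hydrogen bonds. The forecaster concluded with a length for C2-H2 and a length for O1-H2.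

How high is the barrier? The source of structures and energies is a neural network potential, OrbMol v2. The potential imitates ωB97M-V/def2-TZVPD. Electronic energies were corrected by a small network trained on like steps at the potential's target DFT level. Gas-phase electronic energy is meant, measured from the starting minimum. The calculation finds a 41.5 kcal/mol barrier. The blind guess of 38.0 kcal/mol for the barrier proved 3.5 kcal/mol too low. The step as drawn carries a reaction energy that comes to 12.8 kcal/mol, from start to end of the path, the products staying together as one complex. The path started from one initial conformer.

What do the heavy atoms show at the transition state? GFN2-xTB supplied the Wiberg bond orders. The carbon-oxygen bond to the tert-butyl group shows an O7-C8 length of 1.47 Å in the path's first minimum and O7-C8 measuring 2.24 Å at the transition state. Beside that stands an O7-C8 bond order of 0.17. Around C3, the two carbon-oxygen bonds show a C3-O1 bond order of 1.38 and a C3-O7 bond order of 1.48. The alkene unit shows a C8-C2 bond order of 1.36.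

Where does H2 stand at the saddle point? Its two bonds show a C2-H2 bond order of 0.55 and an O1-H2 bond order of 0.26. On the carbon side stand C2-H2 measuring 1.09 Å at the reactant end and C2-H2 measuring 1.24 Å in the transition structure. The guess of 1.29 Å for C2-H2 lay 0.05 Å too long. On the oxygen side stand O1-H2 measuring 0.98 Å at the path's end and O1-H2 measuring 1.42 Å in the transition structure. The forecast of 1.36 Å for O1-H2 turned out 0.06 Å too short. Zero-point energy is missing from the electronic energies, and a hydrogen moves in this step.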